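Student: Looking only at the drawn structures of `Cc1c[cH:8][cH:2][cH:9][c:11]1[O:6][CH2:5][CH:1]=[CH2:10]>>CC1=C[CH:8]=[CH:2][C@H:9]([CH2:10][CH:1]=[CH2:5])[C:11]1=[O:6]`, how high a barrier and what kind of transition state would one guess, and what does the calculation give?

Tutor: Let us start where the forecaster started. The forecaster thought of a shift within a ring of six reacting atoms: C9, C11, O6, C5, C1 and C10. That much can be read from the drawing. In the ether `[CH2:10]=[CH:1][CH2:5][O:6][c:11]1[cH:9][cH:2][cH:8]cc1C` the allyl group hangs on O6. In the dienone `[CH2:5]=[CH:1][CH2:10][C@H:9]1[CH:2]=[CH:8]C=C(C)[C:11]1=[O:6]` it hangs on C9 through its other end. So O6-C5 breaks and C9-C10 forms. The methyl group stands on the other carbon next to C11, and C9 carries only a hydrogen. The six atoms are arranged as a boat at the transition state.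

Now the barrier. The forecaster reasoned that the benzene ring gives up its special stability in this step, and it reasoned that this should keep the climb above that of an open-chain allyl vinyl ether. The forecaster expected the boat arrangement to add a further cost over a chair. It thought that this cost would be limited here, since in the forecaster's view the flat aryl part could pucker little anyway. The forecaster also held that the methyl group should ease the step slightly.

Then the geometry. The forecaster pictured the oxygen-bearing fragment as well stabilized, so it expected the breaking carbon-oxygen bond to be strongly stretched at the saddle point. The forecaster argued that C9 would have to surrender its place in the benzene ring before bonding, so it expected the new carbon-carbon bond to be still long. It thought that the boat should lengthen both distances a little. The forecaster assumed like bond orders on the two partial bonds, and it concluded that the transition state would stand in the middle of the path.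

What does the calculation say? Begin with the distances. The saddle point has C9-C10 at 2.30 Å and O6-C5 at 2.21 Å at the transition state. For scale, the path starts with an O6-C5 distance of 1.42 Å at the reactant end of the path and ends with a C9-C10 distance of 1.57 Å at the product end of the path.

To ask how far each bond has come we need a convention: charges are IAO charges and bond orders are Wiberg bond orders in the IAO basis, at B3LYP-D3(BJ)/def2-SVP. The calculation gives a bond order of 0.33 for C9-C10 at the transition state and a bond order of 0.25 for O6-C5. Expressed as progress, C9-C10 has covered 34% of the way to its product bond order, while O6-C5 has covered 74% of the way to its product bond order. On the sequence, along the path O6-C5 changes before C9-C10, and along the path the bonds change in one stage. Over both bonds, on average the two forming and breaking bonds stand at 54% of their change in bond order at the transition state. The oxygen can be followed through its charge: the calculation gives O6 with a charge of -0.34 e at the reactant end of the path and then O6 with a charge of -0.46 e at the transition state.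

Now the energies, and again a convention is needed: what follows is electronic energy at M06-2X/def2-TZVP on geometries from B3LYP-D3(BJ)/def2-SVP in the gas phase wherever nothing else is named, with each barrier counted from the reactant at its lowest located minimum. The calculation gives a barrier of 45.7 kcal/mol in electronic energy above the reactant at its lowest located minimum at M06-2X/def2-TZVP//B3LYP-D3(BJ)/def2-SVP in the gas phase. For the step as a whole it gives a reaction energy of 11.4 kcal/mol in electronic energy between the separate, relaxed molecules of the two sides at M06-2X/def2-TZVP//B3LYP-D3(BJ)/def2-SVP in the gas phase.

That leaves the guesses, one at a time. On the new carbon-carbon bond: the blind forecast of 2.25 Å for C9-C10 at the transition state came out 0.05 Å too short, which counts as a hit. On the carbon-oxygen bond: the forecast of 2.05 Å for O6-C5 came out 0.16 Å too short. On where the saddle point stands along the path: the blind forecast that the transition state would be central holds: the transition state is central. On the height of the climb: the blind forecast of 37.0 kcal/mol for the barrier in electronic energy above the reactant at its lowest located minimum at M06-2X/def2-TZVP//B3LYP-D3(BJ)/def2-SVP in the gas phase came out 8.7 kcal/mol too low.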